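What barrier stands in front of the one new bond in this step? The reaction as drawn is `N1CCC[C@H](C1)Oc1c(Cl)ccc(c1F)-c1cccc(c1)C(=O)N(c1c(cc(c[c:9]1)F)CC(O)=O)C[CH:4]=[CH2:1]>>O=C(N1C[C@@H:4]([CH2:1])[c:9]2c1c(CC(=O)O)cc(F)c2)c1cc(-c2c(F)c(O[C@@H]3CCCNC3)c(Cl)cc2)ccc1`. What happens here is a closure of a five-membered ring by an aryl radical onto an allyl group.

What can be read off the drawing? The open valence sits on C9, a ring carbon. Its two ring neighbours are a carbon bearing hydrogen and the carbon bearing the nitrogen. That nitrogen is an amide nitrogen: its carbonyl group carries the biaryl arm, and its allyl group reaches C4 through one methylene carbon. The side chain ending in the carboxylic acid group stands on the other side of the nitrogen-bearing carbon, and a fluorine sits two ring bonds from C9. Neither is bonded to a reacting atom.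

Which bonds change? The drawing shows one new bond, C4-C9, and no broken bond. C1-C4 drops to a single bond, and the product carries its open valence on C1.

What can the drawing alone leave open? Two things: how near C4 and C9 stand at the transition state, and how much C1-C4 has stretched there. The optimised saddle point has C4-C9 at 2.29 Å at the transition state, against C4-C9 measuring 1.52 Å at the path's product end. For the double bond, the calculation gives C1-C4 at 1.32 Å at the start of the path, C1-C4 measuring 1.35 Å at the saddle point and C1-C4 measuring 1.48 Å at the end of the path.

An energy needs its terms: the measure is gas-phase electronic energy, from the reactant-side minimum. OrbMol v2 (a neural network potential) produced both geometries and energies.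

What, then, stands in front of the new bond? The step faces a 3.0 kcal/mol barrier. And where does it finish? The computation yields a -33.0 kcal/mol reaction energy between the path's two minima. One initial conformer stands behind the barrier. The potential approximates ωB97M-V with def2-TZVPD.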